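A: Take the bonds to be made and broken in `C1CC([C:8]([S:3][CH2:7][CH:5]=[CH2:6])=[CH2:4])C1>>C1CC([C:8](=[S:3])[CH2:4][CH2:6][CH:5]=[CH2:7])C1`: C4-C6 forms and S3-C7 breaks.

B: Where do those atoms sit in the reactant `C=CCSC(=C)C1CCC1`?

A: C8 carries the cyclobutyl ring, S3, and a methylene end, C4, joined to it by a double bond. From S3 an allyl group runs out: C7 is the methylene bound to sulfur, C5 is the next carbon, and C6 is the terminal methylene, double-bonded to C5.

B: Walk along it, then: C4, C8, S3, C7, C5, C6. Is that a chain of six atoms with a double bond at either end?

A: Yes, and C4 and C6 are its two ends. The new bond joins those ends, and the bond that is lost, S3-C7, lies at the midpoint of the chain.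

B: What becomes of the other bonds in the chain?

A: C8-S3 rises to a double bond and C7-C5 rises to a double bond. C4-C8 drops to a single bond and C5-C6 drops to a single bond. All of this belongs to the same step.

B: And the product `C=CCCC(=S)C1CCC1`?

A: C8 bears a double bond to sulfur and keeps the cyclobutyl ring, whose four carbons take no part in the change. From C8 a chain runs through C4 and C6 to C5, and C5 is double-bonded to C7, so the allyl group has passed from sulfur to carbon and is attached through its other end.

B: What shape do the reacting atoms take at the crossing?

A: The optimised saddle point has them in a ring of six atoms, a boat.

B: How high does this step stand?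

A: Each number in a solvent rests on single points at the gas-phase geometries, in electronic energy at B3LYP-D3(BJ)/def2-SVP, and is set against the gas phase; the barrier is counted from the minimum at the reactant end of the path; up to 0.5 kcal/mol counts as about the same.

B: The calculation finds a barrier of 22.3 kcal/mol in the gas phase.

A: With the conductor-like model, acetonitrile lowers the barrier by 0.5 kcal/mol; toluene lowers it by 0.2 kcal/mol: both count as about the same as in the gas phase.

B: With SMD, acetonitrile lowers the barrier by 0.6 kcal/mol; toluene lowers it by 0.6 kcal/mol.

A: The conductor-like model and SMD lie within 0.5 kcal/mol of each other in the barrier, for each solvent.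

B: By charge is meant the IAO charge.

A: The labelled atoms are S3, C4, C5, C6, C7 and C8 as drawn, and at them C4-C6 forms, S3-C7 breaks, C8-S3 and C7-C5 rise to double bonds, and C4-C8 and C5-C6 drop to single bonds.

B: The labelled atoms bear 0.24 e less charge, whatever its sign, at the transition state than at the reactant end of the path.

A: Take the 7,221 steps computed alike whose labelled atoms bear over 0.10 e less charge, signs aside, at the transition state: in every 100 of them acetonitrile in the conductor-like model lowers the barrier in 31, leaves it about the same in 37 and raises it in 32; this step is among the 37 with about the same barrier; in SMD acetonitrile lowers this step's barrier. With the geometries unchanged, a better level, ωB97M-V/def2-TZVP, gives this step a gas-phase barrier of 30.5 kcal/mol.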